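`COC(=O)[C:2](C#N)=[N+:9]=[N-:1].COC(=O)[CH:6]=[CH2:4]>>COC(=O)[C@:2]1(C#N)[N:9]=[N:1][CH2:4][C@@H:6]1C(=O)OC`

On the way to the transition state, is it the central nitrogen of the diazo group whose charge changes most?

As drawn, one molecule is a diazo compound whose diazo carbon also bears a cyano group and a methyl ester group; the other is methyl acrylate, a vinyl group on a methyl ester. C2-C6 forms and N1-C4 forms, and a five-membered ring with a nitrogen-nitrogen double bond closes.

For the starting point of the computed path, the reactant end of the path is one complex in which the two partners lie side by side.

In e, and in the order reactant end of the path, transition state, product end, the labelled atoms bear these IAO charges, at B3LYP-D3(BJ)/def2-SVP: C2 -0.15, -0.05, 0.01; N9 0.27, 0.10, -0.09; N1 -0.01, -0.01, -0.06; C6 -0.18, -0.18, -0.17; C4 -0.23, -0.25, -0.18.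

N9 is the central nitrogen of the diazo group, drawn with a formal positive charge between the diazo carbon and the terminal nitrogen, and the calculation shows that on the way to the transition state N9 has become more negative by 0.17 e: the largest such shift among the labelled atoms. Between the diazo compound and the acrylate, neither partner's net charge reaches 0.05 e at the transition state.

Again reactant end, transition state, product end of the path: the Wiberg orders (IAO basis, at B3LYP-D3(BJ)/def2-SVP) of the bonds that change: C2-C6 0.00, 0.33, 0.94; N1-C4 0.00, 0.47, 1.00; C2-N9 1.28, 1.16, 0.91; C6-C4 1.91, 1.43, 0.98; N9-N1 2.48, 2.25, 2.00.

N1 is the terminal nitrogen of the diazo group and C4 is the methylene end of the acrylate. In the mode that belongs to the single imaginary frequency of 456i cm-1 at the transition state, N1-C4 has the largest share of the stretching of the two forming bonds: 55%.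

Added up over the changing bonds that end at one atom, the Wiberg orders at the reactant end of the path, at the transition state and at the product end come to: N9 (C2-N9 and N9-N1): 3.76, 3.41, 2.91, at the transition state neither lowest nor highest by as much as 0.10.

For the two new ring bonds to close, the calculation gives a barrier in electronic energy above the separated molecules at ωB97M-V/def2-TZVP//B3LYP-D3(BJ)/def2-SVP in the gas phase that comes to 18.8 kcal/mol.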